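`FC(F)(F)[C:2]#[CH:6].Cl[B:8](Cl)[Cl:3]>>FC(F)(F)/[C:2](=[CH:6]/[B:8](Cl)Cl)[Cl:3]`

`C[C:2]#[CH:6].Cl[B:8](Cl)[Cl:3]>>C/[C:2](=[CH:6]/[B:8](Cl)Cl)[Cl:3]`

The two reactions drawn here belong to one class: read from left to right, each is a haloboration of an alkyne, boron and the halogen adding to one side over four centres.

The trifluoromethyl member and the methyl member share their boron partner, boron trichloride, in which B8 carries three chlorine atoms, Cl3 among them. They also share the reacting part of the alkyne: a terminal triple bond between C6, which bears a hydrogen atom, and C2, which bears the substituent. The bond changes are the same in both reactions. The C6-B8 bond forms, the C2-Cl3 bond forms, and the B8-Cl3 bond breaks, and Cl3 thereby passes from boron to carbon. The C6-C2 triple bond drops to a double bond. The atoms C2, C6, B8 and Cl3 make up the four centres. The two other chlorine atoms stay on B8. The one group that is changed is the substituent on C2: a trifluoromethyl group in the trifluoromethyl member, a methyl group in the methyl member. It sits directly on a reacting atom, the carbon that gains the bond to Cl3. Each product is an alkene with a dichloroboryl group and the hydrogen atom on C6, and with Cl3 and the varied group on C2. As drawn, B8 and Cl3 stand cis across the double bond.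

All barriers here are electronic energies in the gas phase; each structure is the one optimised at B3LYP-D3(BJ)/def2-SVP, whatever the level of its energy; for either member a barrier is the height above the separated molecules; which barrier is the lower is said only for gaps over 1.0 kcal/mol.

At B3LYP/def2-SVP, the trifluoromethyl member has a barrier of 26.4 kcal/mol and the methyl member one of 15.6 kcal/mol; the methyl member's is the lower by 10.8 kcal/mol.

The trifluoromethyl member comes to a barrier of 19.8 kcal/mol at B3LYP-D3(BJ)/def2-SVP, the methyl member to one of 9.3 kcal/mol, a gap of 10.5 kcal/mol with the methyl member as the lower.

With the change of level the trifluoromethyl member's barrier moves by -6.6 kcal/mol and the methyl member's by -6.3 kcal/mol; the methyl member's barrier less the trifluoromethyl member's makes a gap of -10.8 kcal/mol before the change and of -10.5 kcal/mol after, a move of 0.3 kcal/mol.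

Across 35 counted pairs of 39 reactions in this class, a single barrier moves by a median of 7.3 kcal/mol, the gap of a pair by a median of 0.7 kcal/mol, signs left aside; eight of ten gaps keep within 1.3 kcal/mol; the order that is called at B3LYP/def2-SVP, in 27 pairs, stands at B3LYP-D3(BJ)/def2-SVP in 26, is turned round in none and is too close to call in 1; the count holds this pair too.

Where a further pair of the class comes in, the gap at B3LYP-D3(BJ)/def2-SVP is estimated as the gap at B3LYP/def2-SVP, plus or minus 1.3 kcal/mol in eight cases of ten; the barriers themselves move at least twice as far: 7.3 kcal/mol in the median against 0.7 kcal/mol; these numbers are on the change of level alone, not on how true either level is.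

This pair's own move of the gap, 0.3 kcal/mol, lies within the 1.3 kcal/mol of eight in ten; the pair's order holds: the methyl member has the lower barrier at B3LYP/def2-SVP and at B3LYP-D3(BJ)/def2-SVP.

How often such an estimate holds was counted on some computed cases of the class; for further cases it may hold less often.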